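`[H]/[N:3]=[C:9](/N)[N:4](C)[N:8]=C`

Student: How high is the barrier when N8 changes places from N4 to N3 in this molecule, and what does the transition state look like?

Tutor: Let me answer with a forecast made from the drawings alone, and then set the calculation beside it. The reaction is `[H]/[N:3]=[C:9](/N)[N:4](C)[N:8]=C>>C=[N:8][NH:3]/[C:9](N)=[N:4]/C`. The forecaster pictured the step as a shift of the nitrogen N8, with its methylene group attached, from one nitrogen of the amidine unit to the other. It reasoned that N8 would bridge N3 and N4 at the transition state.

What anyone can read off the drawings is this. In the reactant `[H]/[N:3]=[C:9](/N)[N:4](C)[N:8]=C`, N8 is bonded to N4, which bears a methyl group, and N3 bears a hydrogen and is doubly bonded to C9. In the product `C=[N:8][NH:3]/[C:9](N)=[N:4]/C`, N8 is bonded to N3. Between the two drawings N8-N4 breaks and N3-N8 forms. N3-C9 drops to a single bond, and C9-N4 rises to a double bond. The reacting atoms N3, C9, N4 and N8 form a ring of four atoms at the transition state.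

On the barrier, the forecaster thought that a shift through so small a ring would be costly. It reasoned that the lone pair on N8 could help the bonding to N3 while the old bond was still partly there, and that this should keep the cost down. The forecaster argued that the amino group on C9 would spread charge into the amidine unit, which it thought should ease the cost further.

On the look of the transition state, the forecaster judged the two sides to be alike in energy, since both would be amidines differing only in which nitrogen has the imine character. It inferred that the transition state should be central, with the two nitrogen-nitrogen distances expected to be almost equal and stretched beyond an ordinary single bond.

Now the calculation, beginning with the geometry. The saddle point shows lengths of 2.00 Å for N8-N4 and 2.05 Å for N3-N8 at the transition state. For the bonding we need a convention: by bond order is meant the Wiberg bond order in the IAO basis, by charge the IAO charge, at B3LYP-D3(BJ)/def2-SVP on the data set's geometries. The calculation gives a bond order of 0.46 for N8-N4 at the transition state and a bond order of 0.47 for N3-N8. Inside the amidine unit it gives a bond order of 1.34 for N3-C9 and a bond order of 1.43 for C9-N4. On how far each nitrogen-nitrogen bond has changed: N8-N4 stands at 60% of its change in bond order, and N3-N8 stands at 43% of its change in bond order. For the pair, on average the two forming and breaking bonds stand at 52% of their change in bond order. The charges on the three nitrogens of the ring are -0.07 e on N8, -0.48 e on N3 and -0.27 e on N4.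

That brings us to your question about height, and a word on conventions belongs here: the level is B3LYP-D3/TZVP in the gas phase and the energies are given in electronic energy, unless something else is named; a barrier is counted from the reactant as the data set optimised it on its own. The saddle point and the energies, at B3LYP-D3/TZVP, come from the RGD1 data set, which assigned the saddle point to this reaction with a trained classifier and reports no path followed from it at a DFT level; ours, on the data set's geometries, are the bond orders and charges, at B3LYP-D3(BJ)/def2-SVP. The data set lists this step in the opposite direction: the side told here as the reactant is the one that it lists as the product, and the barrier told here is counted from the data set's own energies of the saddle point and of that side. For the shift of N8 the calculation gives a barrier of 73.7 kcal/mol in electronic energy at B3LYP-D3/TZVP in the gas phase (above the reactant as the data set optimised it on its own). Between the two sides it gives a -0.5 kcal/mol reaction energy in electronic energy at B3LYP-D3/TZVP in the gas phase (between the molecules of the two sides, each as the data set optimised it on its own). For the way back it gives a 74.2 kcal/mol reverse barrier in electronic energy at B3LYP-D3/TZVP in the gas phase (above the product as the data set optimised it on its own).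

Now we can go through the forecast item by item. On the breaking bond: the blind forecast of 1.92 Å for N8-N4 at the transition state was 0.08 Å too short, which counts as a hit. On the forming bond: the forecast of 1.95 Å for N3-N8 was 0.10 Å too short, which counts as a hit. On the position of the saddle point: the blind forecast that the transition state would be central holds: the saddle point is central. On the height: the blind forecast of 38.0 kcal/mol for the barrier in electronic energy at B3LYP-D3/TZVP in the gas phase (above the reactant as the data set optimised it on its own) was 35.7 kcal/mol too low.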